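`O=[N+]([O-])c1cccc(C[C:8][Cl:6])c1.C[SiH3:5]`

Student: What becomes of the bonds C8-Si5, C8-H5 and Si5-H5 in this step, `O=[N+]([O-])c1cccc(C[C:8][Cl:6])c1.C[SiH3:5]>>C[SiH2:5][C@@H:8](Cc1cccc([N+](=O)[O-])c1)[Cl:6]`?

Tutor: Let us read the two sides as drawn. As drawn, from left to right, this step is an insertion of a singlet carbene into the Si-H bond of a hydrosilane. On the left stands the carbene `O=[N+]([O-])c1cccc(C[C:8][Cl:6])c1`. Its carbon C8 carries two bonds: one to Cl6 and one to a methylene group, and that methylene group is attached to a benzene ring with a nitro group in the meta position. Beside it stands the hydrosilane `C[SiH3:5]`, methylsilane, whose silicon Si5 carries a methyl group and three hydrogens, H5 among them. On the right stands one molecule, `C[SiH2:5][C@H:8]([Cl:6])Cc1cccc([N+](=O)[O-])c1`, which holds every atom of both reactants. Two bonds are new there, C8-Si5 and C8-H5, and Si5-H5 is gone: H5 passes from Si5 to C8. C8 now has four neighbours: Si5, the former H5, Cl6 and the methylene carbon. These four are all different, and the product is drawn with one defined configuration at C8, a stereocentre that the carbene did not have. The four neighbours of Si5 are now the methyl carbon, two hydrogens and C8.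

Electronic energies in the gas phase are used throughout; both levels are run on one set of geometries, from B3LYP-D3(BJ)/def2-SVP; reaction energies are differences between the separate, relaxed molecules of the two sides. The reaction energy of this step is -93.7 kcal/mol at M06-2X/def2-TZVP, -91.4 kcal/mol at ωB97M-V/def2-TZVP, a shift of +2.3 kcal/mol. Over 39 counted steps of this class, the shift has its median at +1.9 kcal/mol; +1.4 kcal/mol to +2.4 kcal/mol holds eight of ten; this step, one of those counted, lies inside that span. For a further step of this class, add 1.9 kcal/mol to the value at M06-2X/def2-TZVP, and the result estimates that step's reaction energy at ωB97M-V/def2-TZVP; 0.5 kcal/mol is the margin (how far that span reaches from its median); such a margin covers the move from one level to the other and says nothing of the error left at the second. This step by the rule: -93.7 kcal/mol plus 1.9 kcal/mol comes to -91.8 kcal/mol, against -91.4 kcal/mol at ωB97M-V/def2-TZVP, 0.4 kcal/mol away, inside the margin.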